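`CC[S@@:3](=[O:7])[S:5][CH3:8]`

On S3 of `CC[S@@:3](=[O:7])[S:5][CH3:8]` sit an ethyl group, a doubly bonded oxygen, O7, and a second sulfur, S5; S5 in turn carries a methyl group, whose carbon C8 holds H8 and two further hydrogens. The products as drawn are `CC[S:3][OH:7]` and `[S:5]=[CH2:8]`. As drawn, from left to right, this step is a syn elimination of a thiosulfinate over five centres, giving a thiocarbonyl compound and a sulfenic acid. The oxygen O7 is the atom that takes up H8: H8-C8 breaks and H8-O7 forms as a new bond. S5-S3 breaks as well, which splits the molecule in two. S3-O7 drops to a single bond, and C8-S5 rises to a double bond. At the saddle point the reacting atoms form a ring of five atoms. S3 now bears a hydroxyl group, and S5 bears a methylene end, C8, as its one partner. Electronic energies in the gas phase, barriers from the reactant at its lowest located minimum; both levels on geometries from B3LYP-D3(BJ)/def2-SVP. From M06-2X/def2-TZVP to ωB97M-V/def2-TZVP this step's barrier goes from 25.9 kcal/mol to 28.1 kcal/mol: by +2.2 kcal/mol. Eight of ten of the 96 steps of its class computed alike show a move between +1.8 kcal/mol and +2.2 kcal/mol, with a median of +2.1 kcal/mol: this step lies at the upper edge of that span. The rule to carry over to a next step of this class computed alike: barrier at M06-2X/def2-TZVP plus the class's median gives the barrier at ωB97M-V/def2-TZVP, within 0.3 kcal/mol for eight of ten or more of the steps counted. This step's own barriers, 25.9 kcal/mol at M06-2X/def2-TZVP and 28.1 kcal/mol at ωB97M-V/def2-TZVP, differ by 2.2 kcal/mol; once the median is added the distance is 0.1 kcal/mol (the sum: 28.0 kcal/mol): within the allowance. This step is one of the 96 steps counted.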